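Bonds to make and break in `COC(=O)[C:3](/[CH:5]=[N:9]/C(C)C)=[N+:8]=[N-:4]>>COC(=O)[c:3]1[cH:5][n:9](C(C)C)[n:4][n:8]1`: N9-N4 has to be made, and nothing in the drawing comes apart outright. As drawn, from left to right, this step is a ring closure of an alpha-diazoimine to a 1,2,3-triazole. The reactant is an open chain. C3 carries the methyl ester group and the diazo group, in which N8 is the middle nitrogen, formally positive, and N4 the terminal nitrogen, formally negative. C3 is also bonded to C5, the imine carbon, which bears one hydrogen, and the imine nitrogen N9 carries the isopropyl group. The new N9-N4 bond joins the imine nitrogen to the terminal diazo nitrogen, so the chain closes into a five-membered ring of C3, C5, N9, N4 and N8, with the formal charges of the diazo group gone as drawn. C5-C3, a single bond in the reactant, gains double-bond character. N9-C5 is a double bond in the imine and a ring bond in the product, and C3-N8 and N8-N4 are double bonds in the diazo group and ring bonds in the product. No structure was relaxed in a solvent model: each such model acts on the gas-phase geometries as they are; every barrier is taken from the reactant at its lowest located minimum; the level is B3LYP-D3(BJ)/def2-SVP throughout, and the kind of energy is electronic. This step's barrier stands at 6.8 kcal/mol in a conductor-like polarizable continuum model of acetonitrile and at 6.3 kcal/mol in the SMD (solvation model based on density) continuum model of acetonitrile: a change of -0.5 kcal/mol. In the class as counted, 92 steps, the barrier shifts by a median of -0.6 kcal/mol, in eight of ten steps by -0.7 kcal/mol to -0.4 kcal/mol; this step belongs to those counted and lies within that span. For a further step that belongs to this class, the class's rule gives that step's barrier in the SMD model of acetonitrile as the one in the conductor-like model of acetonitrile less 0.6 kcal/mol, the margin being 0.2 kcal/mol (so far does the span reach from its median); that margin is on the change of model alone. On the present step 6.8 kcal/mol less 0.6 kcal/mol comes out at 6.2 kcal/mol; in the SMD model of acetonitrile the calculation finds 6.3 kcal/mol, and that leaves 0.1 kcal/mol, inside the margin; had nothing been taken off, 0.5 kcal/mol would lie between the two.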